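`N#C[C:5]#[N+:3][O-:8].CC(=O)O[CH:4]=[C:1](C)C`

The dipole `N#C[C:5]#[N+:3][O-:8]` is a nitrile oxide with a cyano group on C5, and its two ends, C5 and O8, are joined through N3. Its partner in both reactions is an alkene with two methyl groups on C1 and one hydrogen on C4. The acetoxy member, `CC(=O)O[CH:4]=[C:1](C)C`, carries its group on C4 through an oxygen atom. The methoxycarbonyl member, `COC(=O)[CH:4]=[C:1](C)C`, carries its group on C4 through the carbonyl carbon. C5-C1 forms and O8-C4 forms, and a ring of five atoms closes. The varied group sits directly on C4, an atom that gains a bond.

The forecaster reasoned that the cyano group would leave C5 strongly electrophilic. It reasoned that the acetoxy oxygen would donate density onto C1 and that C1 would then bond well to C5. In the forecaster's view the ester carbonyl would pull density away from C1 and would pair two electron-poor ends. The forecaster argued that the s-cis arrangement would sacrifice part of the conjugation as C4 pyramidalized. The forecaster concluded that the acetoxy member would have the lower barrier, and it guessed a figure for the gap.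

Unless something else is named, an energy here is an electronic energy at ωB97M-V/def2-TZVP on geometries from B3LYP-D3(BJ)/def2-SVP in the gas phase, and a barrier is counted from the separated molecules. On the order of the two barriers, the blind forecast that the acetoxy member would have the lower barrier holds: the barrier in electronic energy above the separated molecules at ωB97M-V/def2-TZVP//B3LYP-D3(BJ)/def2-SVP in the gas phase for the acetoxy member, 13.4 kcal/mol, is lower than that for the methoxycarbonyl member, 14.7 kcal/mol. The blind forecast of 3.5 kcal/mol for the gap by which the acetoxy member would lie below the other, both barriers taken in electronic energy above the separated molecules at ωB97M-V/def2-TZVP//B3LYP-D3(BJ)/def2-SVP in the gas phase, came out 2.2 kcal/mol too large. In the calculation, the barrier in electronic energy above the separated molecules at ωB97M-V/def2-TZVP//B3LYP-D3(BJ)/def2-SVP in the gas phase of the acetoxy member lies 1.3 kcal/mol below that of the methoxycarbonyl member.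

The bond that closes on the varied carbon is O8-C4. In the optimised structures, O8-C4 at the transition state of the acetoxy member, 2.44 Å, is longer than that bond at the transition state of the methoxycarbonyl member, 2.36 Å. The other new bond, C5-C1, forms at the carbon with the two methyl groups. C5-C1 at the transition state of the methoxycarbonyl member, 2.18 Å, is shorter than that bond at the transition state of the acetoxy member, 2.24 Å. How far has each bond come? Bond orders are Wiberg bond orders in the IAO basis, at B3LYP-D3(BJ)/def2-SVP. The two members are about the same in the share of its change in bond order that C5-C1 has made and the share of its change in bond order that O8-C4 has made, all at the transition state. The transition state is early in both members.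

Beyond the saddle point the step ends at the ring products, `CC(=O)O[C@H]1ON=C(C#N)C1(C)C` and `COC(=O)[C@@H]1ON=C(C#N)C1(C)C`. The reaction energy in electronic energy between the separate, relaxed molecules of the two sides at ωB97M-V/def2-TZVP//B3LYP-D3(BJ)/def2-SVP in the gas phase for the methoxycarbonyl member, -47.6 kcal/mol, is higher than that for the acetoxy member, -56.1 kcal/mol. Barriers taken at the level of the geometries give one more comparison: the barrier in electronic energy above the separated molecules at B3LYP-D3(BJ)/def2-SVP in the gas phase for the acetoxy member, 9.5 kcal/mol, is lower than that for the methoxycarbonyl member, 11.3 kcal/mol.

How does the O8-C4 distance at the transition state go with the barrier in this pair?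

In this pair the lower barrier in electronic energy above the separated molecules at ωB97M-V/def2-TZVP//B3LYP-D3(BJ)/def2-SVP in the gas phase goes with the longer O8-C4 distance at the transition state.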